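`CC[C:7]1(CC)[N:6]=[N:1][C:3](C#N)(C#N)[S:2]1`

The bonds that have to break are C7-N6 and N1-C3, the two links that hold the nitrogen pair in the ring: `CC[C:7]1(CC)[N:6]=[N:1][C:3](C#N)(C#N)[S:2]1>>CC[C:7](CC)=[S+:2][C-:3](C#N)C#N.[N:6]#[N:1]`. Take the left side first. The starting material `CC[C:7]1(CC)[N:6]=[N:1][C:3](C#N)(C#N)[S:2]1` is a five-membered ring with one sulfur and two nitrogens in it. C7 carries two ethyl groups, C3 carries two cyano groups, and S2 is bonded to both of these carbons. On the right side, N6 and N1 have left as `[N:6]#[N:1]`, so N6-N1 rises to a triple bond. C7-S2 rises to a double bond in `CC[C:7](CC)=[S+:2][C-:3](C#N)C#N`, which is drawn with the positive charge on S2 and the negative charge on C3.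

As drawn, from left to right, this step is a loss of dinitrogen from a 2,5-dihydro-1,3,4-thiadiazole to a reactive thiocarbonyl ylide, which goes on to a thiirane in the Barton-Kellogg olefination.

As someone planning to use a ring like this, I want to ask a few plain questions. The two breaking bonds end at quite different carbons, one with ethyl groups and one with cyano groups. Do they go in a single event, or is there a stop on the way? Which one goes first? Does C3 take up negative charge as it lets go of N1? And what does the whole thing cost?

The charges are IAO charges and the bond orders are of Wiberg's kind, in the IAO basis, at B3LYP-D3(BJ)/def2-SVP.

Start with the starting ring, which has C7-N6 at 1.46 Å at the reactant end of the path and N1-C3 at 1.56 Å. The saddle point on the way out has lengths of 1.78 Å for C7-N6 and 2.35 Å for N1-C3 at the transition state, and it carries a single imaginary frequency of 369i cm-1. C7-N6 makes up 85% of the stretching of the two breaking bonds in the imaginary mode. Now the progress of each bond: C7-N6 has covered 44% of the way to its product bond order at the transition state, and N1-C3 has covered 69% of the way to its product bond order. Along the path N1-C3 changes before C7-N6, and along the path the bonds change in one stage. The two bonds that end up with extra order, seen at that same point, show a C7-S2 bond order of 1.09 at the transition state and an N6-N1 bond order of 2.54. The transition state is central.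

Now the charge question. The calculation places a charge of -0.05 e on C3 at the reactant end of the path, then a charge of -0.27 e on C3 at the transition state.

That leaves the cost of the step, and where it ends. The level is PBE0-D3(BJ)/def2-TZVP//B3LYP-D3(BJ)/def2-SVP in the gas phase, the energies are given in electronic energy and a barrier is counted from the minimum at the reactant end of the path, unless something else is named. Getting over the saddle point takes a 12.0 kcal/mol barrier in electronic energy above the minimum at the reactant end of the path at PBE0-D3(BJ)/def2-TZVP//B3LYP-D3(BJ)/def2-SVP in the gas phase. The balance for the whole step is a reaction energy that comes to -16.6 kcal/mol in electronic energy between the minima at the two ends of the path at PBE0-D3(BJ)/def2-TZVP//B3LYP-D3(BJ)/def2-SVP in the gas phase.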